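I start with what is drawn. `[cH:5]1[cH:7][cH:2]o[cH:1]1` is a ring of five atoms, four carbons and one oxygen. C1 and C2 are the two carbons next to that oxygen, and C7 and C5 sit between them. In `C/[CH:4]=[CH:8]/C=O` a methyl group stands on C4 and an aldehyde group stands on C8. The product `C[C@H:4]1[C@H:8](C=O)[C@H:1]2[CH:5]=[CH:7][C@@H:2]1O2` tells me what must happen. C2-C4 forms. C1-C8 forms. C7-C5 rises to a double bond. C2-C7, C5-C1 and C4-C8 each drop to a single bond. The reacting atoms make a ring of six at the saddle point, in the exo shape with the enal s-cis.

How high is the climb? The forecaster reasoned that the aldehyde group, conjugated with the double bond, would help the reaction. It thought the methyl group on C4 would work the other way. The forecaster argued that the five-membered ring should be a poor diene, since it would have to give up stabilization on the way to the saddle point. The forecaster expected that stabilization to be only partly recovered in the bridged product, which is mistaken: the ring's aromatic stabilization is not recovered there at all. It therefore expected a fairly high barrier and a reaction close to thermoneutral, on the negative side.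

Now I need an energy, and a convention for it: the level is ωB97M-V/def2-TZVP//B3LYP-D3(BJ)/def2-SVP in the gas phase and the energies are given in electronic energy, unless something else is named; a barrier is counted from the separated molecules. For this saddle point the calculation finds a 22.0 kcal/mol barrier in electronic energy above the separated molecules at ωB97M-V/def2-TZVP//B3LYP-D3(BJ)/def2-SVP in the gas phase. The blind forecast of 27.0 kcal/mol for the barrier in electronic energy above the separated molecules at ωB97M-V/def2-TZVP//B3LYP-D3(BJ)/def2-SVP in the gas phase came out 5.0 kcal/mol too high. From reactants to product I get a reaction energy in electronic energy between the separate, relaxed molecules of the two sides at ωB97M-V/def2-TZVP//B3LYP-D3(BJ)/def2-SVP in the gas phase that comes to -9.5 kcal/mol. On that quantity, the blind forecast of -9.0 kcal/mol for the reaction energy in electronic energy between the separate, relaxed molecules of the two sides at ωB97M-V/def2-TZVP//B3LYP-D3(BJ)/def2-SVP in the gas phase came out 0.5 kcal/mol too high, which counts as a hit.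

That was one number for the barrier. I go on through the kinds of energy. With vibrations at rest, going from electronic energy to electronic energy with zero-point energy at B3LYP-D3(BJ)/def2-SVP in the gas phase raises the barrier, counted from the separated molecules, by 1.7 kcal/mol. Next, going from electronic energy to enthalpy at B3LYP-D3(BJ)/def2-SVP in the gas phase moves the barrier, counted from the separated molecules, by 0.8 kcal/mol, which counts as about the same. The free energy of activation is the free energy of the saddle point minus that of the starting molecules, with thermal and entropic terms included. At this stage going from electronic energy to free energy (harmonic, 1 atm) at B3LYP-D3(BJ)/def2-SVP in the gas phase raises the barrier, counted from the separated molecules, by 14.5 kcal/mol. The result is a 36.5 kcal/mol barrier in free energy (harmonic, 1 atm) above the separated molecules at ωB97M-V/def2-TZVP//B3LYP-D3(BJ)/def2-SVP in the gas phase. Treating the low modes differently leaves me with a 36.6 kcal/mol barrier in free energy (low modes after Grimme, 1 atm) above the separated molecules at ωB97M-V/def2-TZVP//B3LYP-D3(BJ)/def2-SVP in the gas phase. Changing the standard state, I arrive at a 34.6 kcal/mol barrier in free energy (harmonic, 1 M) above the separated molecules at ωB97M-V/def2-TZVP//B3LYP-D3(BJ)/def2-SVP in the gas phase.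

Then the level of theory, geometries kept: on the geometries optimised at B3LYP-D3(BJ)/def2-SVP, the saddle point's and those of the minima on both sides, the barrier in electronic energy above the separated molecules in the gas phase comes to 18.2 kcal/mol at B3LYP-D3(BJ)/def2-SVP, 22.0 kcal/mol at M06-2X/def2-TZVP, 17.3 kcal/mol at PBE0-D3(BJ)/def2-TZVP and 22.0 kcal/mol at ωB97M-V/def2-TZVP. Against the geometry's own level, in electronic energy in the gas phase, the change from B3LYP-D3(BJ)/def2-SVP to M06-2X/def2-TZVP//B3LYP-D3(BJ)/def2-SVP raises the barrier, counted from the separated molecules, by 3.8 kcal/mol. Likewise, in electronic energy in the gas phase, the change from B3LYP-D3(BJ)/def2-SVP to PBE0-D3(BJ)/def2-TZVP//B3LYP-D3(BJ)/def2-SVP moves the barrier, counted from the separated molecules, by 0.8 kcal/mol, which counts as about the same.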